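Starting from the azide `C=C[N:6]=[N+:3]=[N-:1]` and the alkene `CCOC(=O)[CH:4]=[C:2](C)C`, which bonds change, how high is the barrier, where does the transition state lie, and do the new bonds form together or one after the other?

In the azide, N6 carries the vinyl group and is bonded to N3, the central nitrogen with the positive formal charge; N3 is bonded in turn to N1, the terminal nitrogen with the negative formal charge. In the alkene, C2 carries two methyl groups and no hydrogen, while C4 carries one hydrogen and the ethyl ester group, with the carbonyl carbon of that ester right next to it. The reaction as drawn is `C=C[N:6]=[N+:3]=[N-:1].CCOC(=O)[CH:4]=[C:2](C)C>>C=C[N:6]1[N:3]=[N:1][C@@H:4](C(=O)OCC)[C:2]1(C)C`. As drawn, from left to right, this step is a 1,3-dipolar cycloaddition of an azide to an alkene. Two bonds form: N6-C2 joins the vinyl-bearing nitrogen to the carbon with the two methyl groups, and N1-C4 joins the terminal nitrogen to the carbon with the ester group. N6-N3 drops to a single bond, and C2-C4 drops to a single bond. The product as drawn holds a five-membered ring. The double bond of the vinyl group and the carbonyl group of the ester are drawn alike on both sides.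

The two distances to watch are N6-C2 and N1-C4. Unless something else is named, barriers are counted from the complex of the two partners and given in electronic energy, in the gas phase, at B3LYP-D3(BJ)/def2-SVP. The bond orders are of Wiberg's kind, in the IAO basis.

Look at N6 and C2, and at N1 and C4: 3% of the way along the stretch of the path in which the bonds change, the electronic energy at B3LYP-D3(BJ)/def2-SVP in the gas phase lies 11.9 kcal/mol above the complex of the two partners; N6-C2 measures 2.46 Å (bond order 0.07), N1-C4 measures 2.64 Å (0.05).

Where does the transition state lie? The transition state comes at 44% of the stretch of the path in which the bonds change. The calculation gives a barrier that comes to 20.3 kcal/mol in electronic energy above the complex of the two partners at B3LYP-D3(BJ)/def2-SVP in the gas phase. Beside it stands a barrier that comes to 24.2 kcal/mol in electronic energy above the complex of the two partners at ωB97M-V/def2-TZVP//B3LYP-D3(BJ)/def2-SVP in the gas phase. In the optimised structure of the transition state, the reacting atoms form a ring of five atoms, and the arrangement is s-cis: the oxygen of the non-reacting carbonyl group on C4 stands on the same side of its bond to C4 as the double bond C2-C4.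

How far have the two forming bonds come at that saddle point? At the transition state the two forming bonds stand, on average, at 35% of their change in bond order; under 40% counts as early and over 60% as late, so it is early; the per cent of the stretch measures something else, the place on the way.

Do N6-C2 and N1-C4 change together, or one after the other? Along the path N1-C4 and N6-C2 change together. For each bond in turn, N6-C2 is half changed at 55% of the stretch of the path in which the bonds change, and N1-C4 is half changed at 55% of that stretch. As for its form, the path has a single stage.

Look again at N6 and C2, and at N1 and C4: 98% of the way along the stretch of the path in which the bonds change, the electronic energy at B3LYP-D3(BJ)/def2-SVP in the gas phase lies 7.3 kcal/mol below the complex of the two partners; N6-C2 measures 1.59 Å (bond order 0.87), N1-C4 measures 1.56 Å (0.92).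

At 98% of that stretch the path is not yet at its end: the energy there lies 6.8 kcal/mol above the minimum at the product end of the path. For the whole step, the computed result is a reaction energy that comes to -14.1 kcal/mol in electronic energy between the minima at the two ends of the path at B3LYP-D3(BJ)/def2-SVP in the gas phase.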